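Which bonds have to be made and broken in `C[Se@@:8](=[O:9])[CH2:2][CH2:4]c1ccc(OC(F)(F)F)cc1>>C[Se:8][OH:9].FC(F)(F)Oc1ccc([CH:4]=[CH2:2])cc1`?

As drawn, from left to right, this step is a selenoxide syn elimination.

Two bonds break, H4-C4 and C2-Se8, and one forms, H4-O9. H4 passes from C4 to O9, and Se8 leaves C2. C4-C2 rises to a double bond.

What does the reactant look like around these atoms? In `C[Se@@:8](=[O:9])[CH2:2][CH2:4]c1ccc(OC(F)(F)F)cc1`, Se8 carries a methyl group, a double bond to O9 and a single bond to C2, and its configuration is drawn as defined. No formal charge appears on Se8 or O9.

What sits at the two carbons? C2 is a methylene carbon joined to Se8 and C4. C4 is a second methylene carbon, and it bears H4, one further hydrogen and a benzene ring. That ring has a trifluoromethoxy group para to C4.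

What comes out on the right-hand side? There are two products. One is `C[Se:8][OH:9]`, in which selenium is bonded to a methyl group and to O9, and O9 now carries the former H4. The link between selenium and oxygen is drawn as a single bond here. The other is the styrene `[CH2:2]=[CH:4]c1ccc(OC(F)(F)F)cc1`, where C2 is the terminal methylene end of the alkene and C4 is the alkene carbon joined to the ring.

Barriers are told in electronic energy, at B3LYP-D3(BJ)/def2-SVP; a barrier is counted from the reactant at its lowest located minimum; every structure stays as optimised in the gas phase; a solvent model changes the energy alone.

From the gas phase to a conductor-like polarizable continuum model of acetonitrile this step's barrier goes from 18.3 kcal/mol to 19.5 kcal/mol; that makes a shift of +1.2 kcal/mol.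

Across the 134 steps counted in this class, the median shift of the barrier is +2.1 kcal/mol; eight of ten lie between +0.8 kcal/mol and +3.0 kcal/mol; this step, itself counted, lies within that span.

For a further step that belongs to this class, the barrier in the gas phase plus 2.1 kcal/mol serves as the estimate of the one in the conductor-like model of acetonitrile; that estimate has a margin of 1.3 kcal/mol, the farthest that the span runs from its median; the margin takes up the spread of the shift: how near a continuum model comes to a real solvent is another matter; with 1.3 kcal/mol of margin on 2.1 kcal/mol, eight cases of ten share the sign of the shift, while its size runs from +0.8 kcal/mol to +3.0 kcal/mol.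

Worked through for this step, 18.3 kcal/mol plus 2.1 kcal/mol equals 20.4 kcal/mol, while the conductor-like model of acetonitrile gives 19.5 kcal/mol; the two lie 0.9 kcal/mol apart, inside the margin; with nothing added the gap would be 1.2 kcal/mol.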